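Start with the groups on the ring in `COc1ccccc1-[n:3]1[n:1][c:6](C)[o:8][c:2]1=O>>COc1ccccc1[N-:3][N+:1]#[C:6]C.O=[C:2]=[O:8]`. N3 carries an aryl group, a benzene ring with a methoxy group on the carbon next to the one bonded to N3. C6 carries a methyl group, and C2 carries a carbonyl oxygen outside the ring. As drawn, from left to right, this step is a loss of carbon dioxide from a 1,3,4-oxadiazol-2(3H)-one to a nitrile imine.

The reactant, `COc1ccccc1-[n:3]1[n:1][c:6](C)[o:8][c:2]1=O`, is a neutral five-membered ring of two carbons, two nitrogens and one oxygen. Inside it, N3 is bonded to N1 and to C2, N1 is double-bonded to C6, and O8 links C6 to C2. The right-hand side holds two separate molecules. The open-chain nitrile imine `C[C:6]#[N+:1][N-:3]c1ccccc1OC` has the atom sequence of methyl carbon, C6, N1, N3 and aryl carbon, with a triple bond between C6 and N1. Its formal charges are plus on N1 and minus on N3. The other molecule, `O=[C:2]=[O:8]`, is carbon dioxide, built from C2, O8 and the carbonyl oxygen.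

Two ring bonds break: C6-O8 and N3-C2. No pair of atoms gets a new bond. The C2-O8 bond rises to a double bond, which leaves C2 with two double bonds to oxygen. C6-N1 is drawn double on the left and triple on the right. On the product side, C6 has just two neighbours, the methyl carbon and N1. N3 also has two, N1 and the aryl carbon, and its negative charge stands right beside the methoxy-bearing position of the aryl group's ring.

A reaction energy is the difference between the separate, relaxed molecules of the two sides; the geometries come from B3LYP-D3(BJ)/def2-SVP and stay the same at both levels; the energies are electronic, in the gas phase. For this step the calculation gives a reaction energy of 39.1 kcal/mol at B3LYP/def2-SVP and of 43.7 kcal/mol at B3LYP-D3(BJ)/def2-SVP, a shift of +4.6 kcal/mol. Over 111 counted steps of this class, the median shift is +4.6 kcal/mol, with eight of ten between +3.9 kcal/mol and +5.1 kcal/mol; this step is among those counted and lies inside that span. For a further step of this class, the estimate of the reaction energy at B3LYP-D3(BJ)/def2-SVP is the value at B3LYP/def2-SVP plus 4.6 kcal/mol, usually to within 0.7 kcal/mol, that span's farthest reach from its median; the margin is on the shift between the two levels alone, not on how accurate either level is. On this step 39.1 kcal/mol plus 4.6 kcal/mol gives 43.7 kcal/mol, which is the value computed at B3LYP-D3(BJ)/def2-SVP to the tenth.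

How often such an estimate holds was counted on some computed cases of the class; for further cases it may hold less often.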